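The first reaction as drawn is `N[O:7][C:10](=[O:5])[CH:1]=[CH2:6]>>N[O:7][CH2:6][CH:1]=[C:10]=[O:5]`, and the second reaction is `C=C(O)/[C:13](O)=[CH:8]\[NH2:12]>>C=C(O)[CH:13](O)[C-:8]=[NH2+:12]`. Of the shift of an aminooxy group from an acyl carbon to the end of a vinyl group and the shift of a hydrogen from an enamine carbon to the carbon next door, which has the higher barrier in electronic energy, and what has become of the gap between them by the time the free energy is reached?

Take the first reaction. The starting material `N[O:7][C:10](=[O:5])[CH:1]=[CH2:6]` is an acrylic ester, but the oxygen of the ester carries an amino group where an ordinary ester carries carbon. Reading along the chain, the terminal methylene C6 is double-bonded to C1, C1 is single-bonded to the carbonyl carbon C10, and C10 bears the carbonyl oxygen O5 and the ester oxygen O7. O7 in turn holds the unlabelled nitrogen with its two hydrogens. The molecule has five bonds to hydrogen: two on C6, one on C1 and two on nitrogen. In the product `N[O:7][CH2:6][CH:1]=[C:10]=[O:5]` the aminooxy group has moved along the carbon chain. C10-O7 breaks and C6-O7 forms. O7 is now bonded to the carbon that was the alkene terminus, and C6 is a saturated methylene. C1-C6 drops to a single bond, and C10-C1 rises to a double bond. C10 keeps its double bond to O5, and with two double bonds meeting at C10 the product is a ketene. The ester is gone; what is new is a ketene at one end and a link from carbon to the aminooxy oxygen at the other. The nitrogen-oxygen bond and all five bonds to hydrogen are drawn the same on both sides. O7, C10, C1 and C6 are the four atoms that close a ring at the saddle point, and O5 is the labelled atom outside it.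

The second reaction starts from `C=C(O)/[C:13](O)=[CH:8]\[NH2:12]`. This is a chain of four carbons with two double bonds next to each other in the way of a diene: an unlabelled methylene end, an unlabelled carbon with a hydroxyl group, then C13 with a second hydroxyl group, then C8. C8 carries the hydrogen H8 and the amino nitrogen N12. The C13, C8, N12 end is an enamine, and each of the two inner carbons is an enol carbon. There are seven bonds to hydrogen: two on the methylene end, one on each hydroxyl oxygen, H8 on C8 and two on N12. In the product `C=C(O)[CH:13](O)[C-:8]=[NH2+:12]` H8 has moved to the neighbouring carbon. C8-H8 breaks and C13-H8 forms. C13-C8 drops to a single bond, and N12-C8 rises to a double bond. C13 is now a saturated carbon holding a hydroxyl group, the former H8, the enol carbon and C8. C8 has only two neighbours left and is drawn with a formal negative charge, while N12 is drawn with a formal positive charge. The other enol, with its methylene end, is untouched. C13, C8 and H8 make the ring of three at the saddle point, and N12 is outside it.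

Put the drawings next to each other. Each reaction is a rearrangement inside one molecule: a group leaves one carbon and lands on another, a carbon-carbon double bond is given up, and a new double bond appears beside it. Both starting materials hold an amino group, oxygen and an alkene. They differ in several ways. What travels in the one case is an oxygen with a nitrogen attached, and it skips over a carbon; in the other it is a bare hydrogen, and it goes to the very next atom. One product is a neutral ketene, the other is drawn with separated formal charges. One ring of changing bonds has four members, the other three. The atom counts, the hydroxyl groups and the carbonyl group also set the two apart. Read side by side off the drawings, one or more of the bonds that form or break in the second reaction end at a hydrogen atom, in the first reaction none does; both start from one molecule and end as one.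

The level is ωB97M-V/def2-TZVP on geometries from B3LYP-D3(BJ)/def2-SVP in the gas phase throughout; each barrier is counted from the minimum at the reactant end of the path. A frequency calculation at B3LYP-D3(BJ)/def2-SVP gives the zero-point and thermal terms; the temperature is 298.15 K. For the first reaction, in kcal/mol: 61.9 in electronic energy, 60.2 with zero-point energy, 59.9 as an enthalpy, 60.9 as a free energy (harmonic, 1 atm), 60.7 as a free energy (low modes after Grimme, 1 M). The second reaction's barrier in kcal/mol: electronic energy 57.6; with zero-point energy 54.5; enthalpy 54.3; free energy (harmonic, 1 atm) 54.6; free energy (low modes after Grimme, 1 M) 54.7. A move of the standard state from 1 atm to 1 M changes neither free-energy barrier: one species goes in and one saddle point comes out in each reaction. What is left of the last step once the standard state is set aside, -0.2 in the first reaction and +0.1 kcal/mol in the second, is the low modes' treatment after Grimme.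

For the aminooxy shift round its ring of four, -1.7 kcal/mol is the first reaction's zero-point step; the 2,894 reactions from one molecule with no hydrogen among the atoms whose bonds form or break, whose changing bonds close a ring of four, have a median of -1.9, with the first tenth at -3.3 and the last at -0.8 kcal/mol: it lies between the two tenths. With H8 going from C8 to C13, -3.1 kcal/mol is the second reaction's zero-point step; the 830 reactions from one molecule, where a hydrogen goes from carbon to carbon, have a median of -3.7, with the first tenth at -5.2 and the last at -2.7 kcal/mol: it lies between the two tenths. Set the oxygen shift beside the hydrogen shift: zero-point energy shifts the second reaction's barrier by -3.1 and the first reaction's by -1.7 kcal/mol; 1.4 kcal/mol lies between the two steps, and the lower one is the second reaction's. Counted off the drawings, the acrylic ester has five bonds to hydrogen and the enamine seven; above 2,500 cm-1 the first reaction has five modes in the reactant and five at the saddle point, the second seven and six; in both the first count equals the number of bonds to hydrogen atoms. Sorted into the stretches of bonds to hydrogen and everything else, of the two zero-point steps the modes above 2,500 cm-1 give -0.1 in the first reaction and -4.7 kcal/mol in the second, 4.6 kcal/mol apart, the lower in the second reaction; all other modes together give -1.6 in the first and +1.6 kcal/mol in the second. Pairs built like an oxygen shift against a hydrogen shift have been counted too: as in 79 of 100 pairs of this kind, the reaction with a hydrogen among the atoms whose bonds form or break has the lower zero-point step. In the second reaction the bond to hydrogen that is being broken has lost its stiff stretch at the saddle point: that motion has become the way over the barrier; half a quantum of a stretch near 3,000 cm-1, some 4 kcal/mol, is no longer there to be paid. Back to the two shifts as a pair: in electronic energy the first reaction's barrier is the higher by 4.3 kcal/mol, in free energy (low modes after Grimme, 1 M) by 6.0 kcal/mol: the gap has grown by 1.7 kcal/mol.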